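I start where the forecaster started, with the bare structures. The reactant is `C=COCC(=C)[Si](C)(C)C` and the product is `C=C(CCC=O)[Si](C)(C)C`. With labels the whole step is `C[Si](C)(C)[C:4]([CH2:9][O:3][CH:7]=[CH2:5])=[CH2:6]>>C[Si](C)(C)[C:4](=[CH2:9])[CH2:6][CH2:5][CH:7]=[O:3]`. I read the bonds off first. C5-C6 forms. O3-C9 breaks. C7-O3 rises to a double bond, and so does C9-C4. C5-C7 drops to a single bond, and so does C4-C6. Six reacting atoms make a ring at the transition state, and the shape is a boat. The trimethylsilyl group sits on C4.

Now the forecast. The forecaster thought of a pericyclic shift of six electrons through one cyclic transition state. It reasoned that the silyl group stands on an atom that neither forms nor breaks a bond as drawn, so its effect on the barrier should be small. The forecaster expected the oxygen to let bond breaking run somewhat ahead of bond forming. The forecaster held that a boat should cost extra against a chair, because the two ends would approach eclipsed and the pi systems would be less well aligned. It reasoned upward from a chair value that it assumed for an acyclic case, and that is how it guessed its barrier. The forming carbon-carbon bond was expected to be long. The breaking carbon-oxygen bond was expected to be noticeably stretched. The forecaster concluded that the transition state should lie about midway between the two sides.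

I commit to that and turn to the calculation. Geometry comes first. How far apart are the ends? The saddle point found by the calculation has C5-C6 at 2.41 Å and O3-C9 at 1.97 Å at the transition state. For scale I take the two ends of the path. The calculation gives O3-C9 measuring 1.42 Å at the reactant end of the path. It also gives C5-C6 measuring 1.55 Å at the product end of the path.

Next I ask how far each bond has changed. One convention before that: charges are IAO charges and bond orders are Wiberg bond orders in the IAO basis, at B3LYP-D3(BJ)/def2-SVP. The calculation gives a bond order of 0.30 for C5-C6 at the transition state and a bond order of 0.39 for O3-C9. In terms of progress, C5-C6 has made 31% of its change in bond order, and O3-C9 has made 58% of its change in bond order. As for the sequence, along the path O3-C9 changes before C5-C6. On the average, the two forming and breaking bonds have made 44% of their change in bond order on average at the transition state. The calculation also gives a synchronicity of 0.69 at the transition state. On the course of the path, the path runs in one stage.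

The oxygen is the next thing I look at. The calculation puts a charge of -0.33 e on O3 at the reactant end of the path. At the saddle point it puts a charge of -0.42 e on O3 at the transition state.

Now the energy. The convention is this: what follows is electronic energy at M06-2X/def2-TZVP on geometries from B3LYP-D3(BJ)/def2-SVP in the gas phase wherever nothing else is named, with each barrier counted from the reactant at its lowest located minimum. How high is the climb? The calculation gives a barrier of 39.8 kcal/mol in electronic energy above the reactant at its lowest located minimum at M06-2X/def2-TZVP//B3LYP-D3(BJ)/def2-SVP in the gas phase. For the step as a whole it gives a reaction energy of -13.0 kcal/mol in electronic energy between the separate, relaxed molecules of the two sides at M06-2X/def2-TZVP//B3LYP-D3(BJ)/def2-SVP in the gas phase.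

Now I go through the guesses one by one. On the breaking bond: the blind forecast of 1.95 Å for O3-C9 at the transition state came out 0.02 Å too short, which counts as a hit. On the forming bond: the forecast of 2.25 Å for C5-C6 came out 0.16 Å too short. On where the saddle point lies along the path: the blind forecast that the transition state would be central holds: the transition state is central. On the height: the blind forecast of 35.0 kcal/mol for the barrier in electronic energy above the reactant at its lowest located minimum at M06-2X/def2-TZVP//B3LYP-D3(BJ)/def2-SVP in the gas phase came out 4.8 kcal/mol too low.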